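`N#CC/[CH:8]=[CH:3]/[CH2:1][B:4](Cl)Cl>>N#CC[C@H:8]([CH:3]=[CH2:1])[B:4](Cl)Cl`

`COc1cccc(/[CH:8]=[CH:3]/[CH2:1][B:4](Cl)Cl)c1>>COc1cccc([C@@H:8]([CH:3]=[CH2:1])[B:4](Cl)Cl)c1`

The two reactions shown share their class: either one, taken from left to right as drawn, is a 1,3-borotropic shift of an allylboron compound.

The cyanomethyl member and the 3-methoxyphenyl member share one frame: a chain of three carbons, C1, C3 and C8, and a boron atom, B4, carrying two chlorines. On the left-hand side of each reaction, B4 is bonded to the end carbon C1, a methylene, and the carbon-carbon double bond lies between C3 and C8. On the right-hand side, B4 is bonded to C8, and C1 and C3 make up a terminal vinyl group. The right-hand side has a B4-C8 bond that the left-hand side lacks, and the B4-C1 bond is gone. C1-C3 rises to a double bond, and C3-C8 drops to a single bond. C8, an alkene carbon on the left-hand side, carries four different substituents on the right-hand side: hydrogen, boron, the vinyl group and the group that varies. That one changed group stands directly on C8, an atom whose bonds change, on both sides of each reaction. In the cyanomethyl member it is a methylene bearing a cyano group. In the 3-methoxyphenyl member it is a benzene ring bonded to C8, with one ring carbon between the carbon attached to C8 and the carbon bearing the methoxy group.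

Which member has the lower, that is the more negative, reaction energy is said only for differences above 1.0 kcal/mol; gas phase and electronic energy are common to the four reaction energies; for both members the reaction energy is taken between the reactant and the product, each at its lowest located minimum, right-hand side less left-hand side; at neither level is a structure relaxed again: reactants and products stand as optimised at B3LYP-D3(BJ)/def2-SVP.

Taken at M06-2X/def2-TZVP, the reaction energy is 2.2 kcal/mol in the cyanomethyl member's case and 5.1 kcal/mol in the 3-methoxyphenyl member's; the two differ by 2.9 kcal/mol, with the cyanomethyl member the lower.

At ωB97M-V/def2-TZVP the cyanomethyl member shows a reaction energy of 2.2 kcal/mol, the 3-methoxyphenyl member one of 4.1 kcal/mol, so that the cyanomethyl member lies 1.9 kcal/mol lower.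

On paper, the 3-methoxyphenyl member's reaction forwards and the cyanomethyl member's backwards add up to an exchange, whose energy is the 3-methoxyphenyl member's reaction energy less the cyanomethyl member's.

The step from M06-2X/def2-TZVP to ωB97M-V/def2-TZVP changes the reaction energy of the cyanomethyl member by 0.0 kcal/mol and that of the 3-methoxyphenyl member by -1.0 kcal/mol; the difference between the two changes by 1.0 kcal/mol, from +2.9 kcal/mol to +1.9 kcal/mol.

The count for this class covers 130 pairs built from 95 reactions: the median sizes are 0.4 kcal/mol for the shift of a reaction energy and 0.6 kcal/mol for the change of a difference; in eight pairs out of ten the change stays at 1.0 kcal/mol or less; of 99 pairs with a lower member at M06-2X/def2-TZVP, that member is still the lower at ωB97M-V/def2-TZVP in 95, the other one in none, and the call is too close in 4; this pair is one of the pairs counted for the class.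

Given a further pair from this class, estimate the difference at ωB97M-V/def2-TZVP by the one at M06-2X/def2-TZVP; eight times out of ten the two lie within 1.0 kcal/mol; of the 99 ranked pairs the ranking survives in 95; in this class one reaction energy alone shifts no more than a difference changes: 0.4 kcal/mol against 0.6 kcal/mol in the median; the accuracy of either level is not what these counts test.

This pair's own difference changes by 1.0 kcal/mol between the two settings, within the rule's 1.0 kcal/mol; at M06-2X/def2-TZVP as at ωB97M-V/def2-TZVP, the lower reaction energy belongs to the cyanomethyl member.

How often such an estimate holds was counted on some computed cases of the class; for further cases it may hold less often.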